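The reactant `CS[C:8]([O:6][CH2:4][C:7](C(C)C)=[CH2:1])=[S:2]` has a thiocarbonyl carbon, C8, bearing a methylthio group, the doubly bonded sulfur S2 and the oxygen O6. O6 joins C8 to the methylene carbon C4. C4 is attached to C7, which carries an isopropyl group and is doubly bonded to the terminal methylene carbon C1. The product is `CS[C:8](=[O:6])[S:2][CH2:1][C:7](C(C)C)=[CH2:4]`. As drawn, from left to right, this step is a concerted [3,3] rearrangement of an O-allylic thiono compound to the S-allylic thiolo compound. In the reactant the reacting atoms run as a chain, S2, C8, O6, C4, C7, C1; at the saddle point they form a ring of six atoms, in a boat shape. The new bond S2-C1 joins the two ends of that chain, and the bond at its centre, O6-C4, breaks. On the heteroatom side, C8-O6 rises to a double bond and S2-C8 drops to a single bond, which gives C8 a carbonyl oxygen and two sulfur neighbours, S2 and the methylthio sulfur. On the carbon side, C7-C1 drops to a single bond and C4-C7 rises to a double bond: C1 is now a methylene carbon bonded to S2, and C4 is the terminal methylene carbon of the new alkene. The two barriers are taken from the reactant at its lowest located minimum; one level serves throughout, B3LYP-D3(BJ)/def2-SVP, for geometries and harmonic frequencies too; free energies are for an ideal gas at 1 atm, 298.15 K; in this class one molecule passes through the saddle point. A Gibbs free energy of activation adds to the electronic barrier the changes in zero-point energy, thermal enthalpy and, times minus the temperature, entropy. For this step the calculation gives 25.4 kcal/mol in electronic energy and 24.5 kcal/mol in free energy: its correction is -0.9 kcal/mol. Four in five of 236 counted steps of the class show a correction from -1.6 kcal/mol to -0.1 kcal/mol, median -0.9 kcal/mol; this step's correction lies inside that range. On a further step of the class take 0.9 kcal/mol off the electronic barrier and keep a margin of 0.8 kcal/mol: that held in at least four of five counted steps. 25.4 kcal/mol less 0.9 kcal/mol leaves 24.5 kcal/mol; computed: 24.5 kcal/mol; the gap, 0.0 kcal/mol, lies inside the margin.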